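In `Cl[C:6]#[N+:4][O-:5].N#CC/[N:7]=[CH:1]/c1ccccc1>>N#CC[N:7]1[C:6](Cl)=[N:4][O:5][C@H:1]1c1ccccc1`, C6-N7 and O5-C1 are the bonds you have to make. And which have to break? None outright: C6-N4 drops to a double bond, and N7-C1 drops to a single bond.

The step drawn here, read from left to right, is a 1,3-dipolar cycloaddition of a nitrile oxide to an imine.

Who are the partners, then? How many molecules do you count on each side? Two on the left, one on the right. The first on the left is the nitrile oxide `[O-:5][N+:4]#[C:6]Cl`, and the atoms that react in it run C6, N4, O5 in a line of bonds. Chlorine sits on C6. N4 carries a formal plus charge and O5 a formal minus charge. The second is the imine `N#CC/[N:7]=[CH:1]/c1ccccc1`, whose double bond joins N7 to C1. What sits on those two atoms? N7 carries a cyanomethyl group, and C1 carries a phenyl ring and one hydrogen.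

And on the right? You have the single molecule `N#CC[N:7]1[C:6](Cl)=[N:4][O:5][C@H:1]1c1ccccc1`, built on a ring of five atoms. Read round it: N7 is bonded to C6, C6 to N4 by the double bond, N4 to O5, O5 to C1, and C1 back to N7. What has become of the formal charges? The product is drawn with none. Where does the chlorine stand? On C6, the ring carbon between N4 and N7. C1 is now a stereocentre, and the drawing gives it one configuration.

Throughout this class two molecules become one; the level is B3LYP-D3(BJ)/def2-SVP in the gas phase, for geometries and harmonic frequencies too; for both reaction energies the reactant side's energy is taken off the product side's: a difference between the separate, relaxed molecules of the two sides; 298.15 K, every species an ideal gas at 1 atm. The correction of this step is +18.5 kcal/mol: its reaction energy is -45.0 kcal/mol in electronic energy and -26.5 kcal/mol in free energy. The entropy term alone comes to +16.4 kcal/mol: the product is one molecule where two moved and turned freely, and that motion is now vibration; beside the entropy term stands +2.1 kcal/mol of zero-point energy and thermal enthalpy. Across all classes, over 22,021 computed steps in which two molecules become one (none larger than 28 non-hydrogen atoms), the corrections have their median at +18.1 kcal/mol; +16.1 kcal/mol to +19.7 kcal/mol holds four in five; for a step whose class is not counted, that gives: electronic reaction energy plus 18.1 kcal/mol, margin 2.0 kcal/mol. The margin is too narrow for some kinds of joining, though, whose correction is only about 15 kcal/mol. +17.5 kcal/mol is the median correction of 74 counted steps of this one class; four in five of them lie from +16.3 kcal/mol to +18.8 kcal/mol; this step lies inside that range. To estimate the reaction energy in free energy of a further step of this class, add 17.5 kcal/mol to its electronic reaction energy and allow 1.3 kcal/mol, as far as that range reaches from the median; what the margin covers is the correction's spread, not the error of a reaction energy. This step by the coarser rule: -26.9 kcal/mol, against -26.5 kcal/mol from the calculation, a gap of 0.4 kcal/mol, inside that rule's margin of 2.0 kcal/mol. With the class's median instead, -45.0 kcal/mol plus 17.5 kcal/mol makes -27.5 kcal/mol, 1.0 kcal/mol away from the computed -26.5 kcal/mol, inside the class's margin of 1.3 kcal/mol; the nearer estimate is the coarser one.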